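What happens, bond by bond, when these two molecules react?

Let us begin with the reaction as drawn, and take your time with the labels, because everything below hangs on them: `C/[CH:8]=[N+:5](/C)[O-:1].FC(F)[C:3](C1CC1)=[O:9]>>C[C@@H:8]1[N:5](C)[O:1][C@@:3](C(F)F)(C2CC2)[O:9]1`. On the left, C8 carries a methyl group and a hydrogen and is double-bonded to N5. N5 carries a second methyl group and O1, with the positive formal charge on N5 and the negative formal charge on O1. In the partner, C3 bears a difluoromethyl group and a cyclopropyl group and is double-bonded to O9.

Now read the right-hand side. O1 is bonded to C3 and O9 is bonded to C8, so a ring closes through C8, N5, O1, C3 and O9. N5 and O1 carry no formal charge there. C3 holds two oxygen atoms, O1 and O9, beside its two groups, and C8 holds O9 and N5 beside its methyl group and hydrogen. Two bonds form: C8-O9 and O1-C3. C8-N5 drops to a single bond, and O9-C3 drops to a single bond.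

As drawn, from left to right, this step is a 1,3-dipolar cycloaddition of a nitrone to a carbonyl group. The path runs in one stage.

The drawing leaves open how high the barrier is and where on the path the transition state lies, so we walk along the path from the reactant end to the product end. Two conventions come first. Throughout, energies are given in electronic energy at B3LYP-D3(BJ)/def2-SVP in the gas phase, unless something else is named, and a barrier is counted from the complex of the two partners. Also, by bond order is meant the Wiberg bond order in the IAO basis.

What distances separate C8 from O9 and O1 from C3 along the path? At 25% of the stretch of the path in which the bonds change the electronic energy at B3LYP-D3(BJ)/def2-SVP in the gas phase is 6.1 kcal/mol above the complex of the two partners, with C8-O9 at 2.44 Å (bond order 0.07), O1-C3 at 2.13 Å (0.20).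

The transition state calculated here is the exo one, with the difluoromethyl group on C3 pointing away from N5. Where on the path does it lie? The transition state lies at 63% of the stretch of the path in which the bonds change. And how far have the bond changes come there? Judged by how far the bond changes have come at the transition state, 47% on average (under 40% early, over 60% late), the transition state is central; the per cent of the stretch says where it lies on the way, which is another measure.

How high is this transition state? The calculation gives a barrier of 15.1 kcal/mol in electronic energy above the complex of the two partners at B3LYP-D3(BJ)/def2-SVP in the gas phase. Beside it stands a barrier of 14.1 kcal/mol in electronic energy above the complex of the two partners at ωB97M-V/def2-TZVP//B3LYP-D3(BJ)/def2-SVP in the gas phase.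

Now look again at C8-O9 and O1-C3, this time on the other side of the transition state. At 97% of the stretch of the path in which the bonds change the electronic energy at B3LYP-D3(BJ)/def2-SVP in the gas phase is 0.2 kcal/mol below the complex of the two partners, with C8-O9 at 1.55 Å (bond order 0.82), O1-C3 at 1.50 Å (0.86). At 97% of that stretch the path is not yet at its end: the energy there lies 4.7 kcal/mol above the minimum at the product end of the path. For the step as a whole, the calculation finds a reaction energy of -4.9 kcal/mol in electronic energy between the minima at the two ends of the path at B3LYP-D3(BJ)/def2-SVP in the gas phase.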